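A: Which bonds change in this step?

B: Take the drawing, `[Au+:2]<-1(<-[C:3]2N(c3c(C)cccc3C)C=CN2c2c(cccc2C)C)<-[C:4](c2c(c3c(c(c([nH]3)C(OCC)=O)-c3ccccc3)c3[nH]ncc23)[NH2:5])#[C:1]1C>>[Au:2]([C:4]1=[C:1]([NH2+:5]c2c1c1c(c3c2[nH]c(c3-c2ccccc2)C(=O)OCC)[nH]nc1)C)<-[C:3]1N(C=CN1c1c(cccc1C)C)c1c(cccc1C)C`. As drawn, C1-N5 forms, and Au2-C1 breaks.

A: What kind of step is that?

B: The step is the attack of an ortho heteroatom on an aryl alkyne bound to gold. The amine N5 and the alkyne C4-C1 sit on neighbouring carbons of a benzene ring, C1 carries a methyl, and the new ring has five members.

A: And the method?

B: Both geometries and energies were obtained with the neural network potential OrbMol v2.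

A: What sits on the metal?

B: Arrows in the drawing mark atoms through which ligands lend electrons to the metal, and neighbouring carbons with arrows are held side-on as one unit. At the start Au2 carries a dixylyl imidazolylidene carbene. The complex is a cation with one charge, treated without a counterion.

A: Now the forecast.

B: The forecaster was given the drawing, the kind of step, the method and a note on the starting form, but no number. The forecaster judged that the strong carbene donor would leave gold side-on but slipped toward C4, with C1 somewhat electrophilic and activation only moderate. It reasoned that N5, an aryl amine sharing its lone pair with an electron-rich fused ring, was only a fair nucleophile. It held that bending the linear alkyne, needed for the endo reach of N5 to C1, cost more than any steric effect, and it expected a modest barrier, with the methyl on C1 adding a small penalty. It pictured an early to central saddle point, with C1-N5 still well beyond a finished bond and gold already sliding toward a sigma bond with C4. It weighed the new carbon-nitrogen bond and the strong gold-vinyl bond against charge on a nonaromatic ammonium nitrogen and some ring strain, and it expected a moderately downhill step.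

A: What did the calculation find for the forming bond?

B: C1-N5 is 2.26 Å at the saddle point and 1.52 Å at the end. For C1-N5 at the saddle point the guess stood at 2.02 Å, 0.24 Å too short.

A: And the bond that breaks?

B: At the saddle point Au2-C1 measures 2.67 Å; it is 2.23 Å at the start and 3.02 Å at the end. On Au2-C1 in the transition state the forecaster gave 2.65 Å, which is 0.02 Å too short.

A: How does gold move on the alkyne?

B: Au2-C4 comes to 2.08 Å at the saddle point, against 2.28 Å at the start and 2.04 Å at the end. At the start the angle Au2-C4-C1 is 72°, at the transition state 103°, at the end 126°. C4-C1 passes from 1.23 Å through 1.26 Å at the saddle to 1.34 Å. Au2-C3 is 2.03 Å in the transition structure, against 2.02 Å at the start and 2.04 Å at the end. At the saddle point the angle C3-Au2-C4 is 180°, at the end 179°.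

A: And the energies?

B: OrbMol v2 aims to copy ωB97M-V/def2-TZVPD; a small network trained at this level on like steps corrected the electronic energies. The electronic energies hold no zero-point energy. Counting starts at the first minimum, with gas-phase electronic energy, where nothing else is named. The step meets a 15.2 kcal/mol barrier in electronic energy. The barrier is that of a single initial conformer. On the barrier in electronic energy the forecaster named 13.0 kcal/mol, which is 2.2 kcal/mol too low. Counted from the start, the final form is 2.9 kcal/mol lower in electronic energy. The forecast of -9.0 kcal/mol for end minus start in electronic energy turned out 6.1 kcal/mol too low.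

A: And in free energy?

B: The thermal terms were taken from the potential without the correction. The step then carries 16.2 kcal/mol as the free energy of activation at 298 K and one atmosphere (low modes treated after Grimme). In free energy at 298 K the end lies at 1.7 kcal/mol against the start.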